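I start with the ring in which the bonds change, and I write the step out to see it: `C[C:8](=[CH2:6])[C:2](Cl)=[CH2:3].FC(F)C[CH:1]=[O:4]>>C[C:8]1=[C:2](Cl)[CH2:3][C@H:1](CC(F)F)[O:4][CH2:6]1`. At the saddle point the reacting atoms form a ring of six atoms, C3, C2, C8, C6, O4 and C1, and its shape is endo. The step drawn here, read from left to right, is a hetero-Diels-Alder reaction of a diene with a heterodienophile.

Now I read the drawn structures. C2 carries the chlorine. C8 carries the methyl group. C1 carries the chain with the two fluorines. Two bonds form: C3-C1 and C6-O4. C1-O4 drops to a single bond. C3-C2 drops to a single bond, and C8-C6 does too. C2-C8 rises to a double bond. The product is a six-membered ring with one oxygen in it.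

Next, the geometries. The saddle point and the minima on both sides were optimised at B3LYP-D3(BJ)/def2-SVP in the gas phase. Every other level is a single point on those geometries. That leaves three questions. What does each other level do to the barrier? How high is the barrier at each level? What is the reaction energy at each level? I take them in that order.

I need one convention before any energy: energies are given in electronic energy at B3LYP-D3(BJ)/def2-SVP in the gas phase and a barrier is counted from the separated molecules, unless something else is named.

I begin with the dispersion term on its own. At B3LYP-D3(BJ)/def2-SVP, in electronic energy, the D3(BJ) dispersion term lowers the barrier, counted from the separated molecules, by 7.8 kcal/mol. Now I swap the method and keep the geometries. In electronic energy in the gas phase, the change from B3LYP-D3(BJ)/def2-SVP to M06-2X/6-311+G(d,p)//B3LYP-D3(BJ)/def2-SVP raises the barrier, counted from the separated molecules, by 4.6 kcal/mol. I go to the next name on my list. In electronic energy in the gas phase, the change from B3LYP-D3(BJ)/def2-SVP to ωB97X-D/6-311+G(d,p)//B3LYP-D3(BJ)/def2-SVP raises the barrier, counted from the separated molecules, by 5.1 kcal/mol. One level remains. In electronic energy in the gas phase, the change from B3LYP-D3(BJ)/def2-SVP to ωB97M-V/def2-TZVP//B3LYP-D3(BJ)/def2-SVP raises the barrier, counted from the separated molecules, by 6.0 kcal/mol.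

Now the barriers themselves, in the same order. The saddle point of this step starts me off with a 16.6 kcal/mol barrier in electronic energy above the separated molecules at B3LYP-D3(BJ)/def2-SVP in the gas phase. Beside it I write a 24.4 kcal/mol barrier in electronic energy above the separated molecules at B3LYP/def2-SVP//B3LYP-D3(BJ)/def2-SVP in the gas phase. The calculation then gives a 21.2 kcal/mol barrier in electronic energy above the separated molecules at M06-2X/6-311+G(d,p)//B3LYP-D3(BJ)/def2-SVP in the gas phase. Next comes a 21.7 kcal/mol barrier in electronic energy above the separated molecules at ωB97X-D/6-311+G(d,p)//B3LYP-D3(BJ)/def2-SVP in the gas phase. My list of barriers closes with a 22.6 kcal/mol barrier in electronic energy above the separated molecules at ωB97M-V/def2-TZVP//B3LYP-D3(BJ)/def2-SVP in the gas phase.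

Now I turn to the far end of the path, the ring product against the two starting molecules. I begin with a -33.2 kcal/mol reaction energy in electronic energy between the separate, relaxed molecules of the two sides at B3LYP-D3(BJ)/def2-SVP in the gas phase. Beside it stands a -27.6 kcal/mol reaction energy in electronic energy between the separate, relaxed molecules of the two sides at B3LYP/def2-SVP//B3LYP-D3(BJ)/def2-SVP in the gas phase. The calculation then gives a -34.3 kcal/mol reaction energy in electronic energy between the separate, relaxed molecules of the two sides at M06-2X/6-311+G(d,p)//B3LYP-D3(BJ)/def2-SVP in the gas phase. Next comes a -33.3 kcal/mol reaction energy in electronic energy between the separate, relaxed molecules of the two sides at ωB97X-D/6-311+G(d,p)//B3LYP-D3(BJ)/def2-SVP in the gas phase. I finish with a -32.9 kcal/mol reaction energy in electronic energy between the separate, relaxed molecules of the two sides at ωB97M-V/def2-TZVP//B3LYP-D3(BJ)/def2-SVP in the gas phase.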